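Let us begin with what the forecaster could see, and what it could not. It had the structures, the bonds that change, the level and the medium. It had no number from the calculation. Here is the reaction as you would have drawn it for the forecaster: `C1(c2c(C(O1)=O)[c:5](ncc2)[O-:7])(C)C.c1cc(ccc1[CH2:4][Br:9])F>>c1cc2C(C)(OC(=O)c2[c:5]([O:7][CH2:4]c2ccc(cc2)F)n1)C.[Br-:9]`.

The drawing shows a displacement of halide from an alkyl halide by an aryloxide.

What can you read off the drawing? In the substrate, O7 carries the negative charge and is bonded to C5 of the pyridine ring. A five-membered lactone ring with two methyl groups is fused to that pyridine ring. In the fluorobenzyl bromide, C4 is the methylene carbon, joined to the fluorophenyl ring and to Br9. O7-C4 forms and C4-Br9 breaks, and bromide leaves as an anion.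

What would O7 be like as a nucleophile? The forecaster reasoned that its charge would spread into the ring nitrogen and the lactone carbonyl. It expected O7 to be a weaker nucleophile than a simple phenoxide. And the electrophile? The forecaster judged the benzylic carbon favourable, with the neighbouring ring stabilizing that carbon at the saddle point. The forecaster expected a barrier above that of a localized alkoxide.

How stretched should the two bonds be? The forecaster reasoned that the driving force would be small. It expected a fairly central transition state, with the carbon-bromine bond clearly stretched. It pictured O7 and C4 well apart, at a distance well above the final bond length.

Now for the calculation. OrbMol v2 (a neural network potential) gave both energies and geometries. Barriers count from the partners' complex, as gas-phase electronic energy, save where noted.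

How high is the step? Computed, it comes with a 16.7 kcal/mol barrier. The blind forecast of 13.0 kcal/mol for the barrier lies 3.7 kcal/mol under the calculated value. The barrier belongs to one starting conformer.

How far have the bonds changed at the transition state? GFN2-xTB yielded the Wiberg bond orders and the charges. Look at O7-C4 with a bond order of 0.28 at the transition state, beside C4-Br9 with a bond order of 0.49 and C5-O7 with a bond order of 1.45.

Take the breaking bond now. The optimised structures show C4-Br9 at 1.98 Å in the path's first minimum and a C4-Br9 distance of 2.47 Å at the transition state. The forecast of 2.38 Å for C4-Br9 is 0.09 Å shorter than the calculated value.

And what of the forming bond? The computed geometries give O7-C4 at 1.45 Å at the end of the path and an O7-C4 distance of 2.06 Å at the transition state. The guess of 2.02 Å for O7-C4 is 0.04 Å shorter than the calculated value. The potential approximates ωB97M-V with def2-TZVPD.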